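The methoxy member is drawn as `CC[N+:9](=[CH2:6])[O-:3].CO/[CH:2]=[CH:5]/C>>CC[N:9]1[CH2:6][C@@H:2](OC)[C@H:5](C)[O:3]1`, and the trifluoromethyl member as `CC[N+:9](=[CH2:6])[O-:3].C/[CH:5]=[CH:2]/C(F)(F)F>>CC[N:9]1[CH2:6][C@@H:2](C(F)(F)F)[C@H:5](C)[O:3]1`. Read from left to right, both reactions drawn here are of one class: each is a 1,3-dipolar cycloaddition of a nitrone to an alkene.

The nitrone is the same molecule in both reactions: its methylene carbon C6 is double-bonded to N9, and N9 also carries an ethyl group and O3, with a formal positive charge on N9 and a formal negative charge on O3. The alkene keeps the same core in both reactions: a double bond C2-C5 with one hydrogen on each carbon and a methyl group on C5. In each reaction two bonds form, C6-C2 and O3-C5. C6-N9 drops to a single bond, and C2-C5 drops to a single bond; no bond is drawn as breaking. The one group that is changed stands on C2: in the methoxy member it is a methoxy group, attached through its oxygen, and in the trifluoromethyl member it is a trifluoromethyl group, attached through its carbon. It therefore sits directly on an atom that takes on a new bond. Each product is a neutral ring of five atoms, running O3, N9, C6, C2, C5 and back to O3, and every substituent stays on the atom that carried it.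

Either member's barrier starts from the separated molecules; two barriers that lie 1.0 kcal/mol or less apart count as too close to call; every barrier below is computed at B3LYP-D3(BJ)/def2-SVP in the gas phase; no structure is optimised anew for the other kind of energy: geometries and harmonic frequencies are those of B3LYP-D3(BJ)/def2-SVP; a zero-point-corrected energy holds the electronic energy and the zero-point energy of the harmonic vibrations.

For the methoxy member the barrier in electronic energy is 10.7 kcal/mol, for the trifluoromethyl member it is 2.1 kcal/mol: the two lie 8.6 kcal/mol apart, and the trifluoromethyl member has the lower barrier.

In the zero-point-corrected energy the barrier is 11.4 kcal/mol for the methoxy member and 3.6 kcal/mol for the trifluoromethyl member; between the two lies a gap of 7.8 kcal/mol, the trifluoromethyl member being the lower.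

Between electronic energy and the zero-point-corrected energy the two barriers move by +0.7 kcal/mol (the methoxy member) and +1.5 kcal/mol (the trifluoromethyl member); taken as the trifluoromethyl member's barrier less the methoxy member's, the gap is -8.6 kcal/mol in electronic energy and -7.8 kcal/mol in the zero-point-corrected energy, a move of 0.8 kcal/mol.

For the 348 pairs counted in this class, which 443 reactions make up, the sizes of the moves have these medians: 1.5 kcal/mol for a barrier, 0.2 kcal/mol for a gap; for eight of ten gaps the move is 0.5 kcal/mol or less; taken over the 252 pairs whose gap is called in electronic energy: the same order in the zero-point-corrected energy in 241, the other order in none, too close to call in 11; this pair is one of those counted.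

Turning to a further pair of the class, carry the gap over from electronic energy to the zero-point-corrected energy unchanged and allow 0.5 kcal/mol, which covers eight cases of ten; the barriers themselves move at least twice as far: 1.5 kcal/mol in the median against 0.2 kcal/mol; these numbers leave aside how near the harmonic treatment comes to the truth.

Worked on this pair: a move of 0.8 kcal/mol, beyond the allowance of 0.5 kcal/mol; the pair's order holds: the trifluoromethyl member has the lower barrier in electronic energy and in the zero-point-corrected energy.

How often such an estimate holds was counted on some computed cases of the class; for further cases it may hold less often.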